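The bonds to be made and broken are read from the labelled reaction `CS[C:2](=[S:4])[O:7][C@@H:5](C(C)(C)C)[CH3:1]>>CS[C:2]([SH:4])=[O:7].CC(C)(C)[CH:5]=[CH2:1]`. The step drawn here, read from left to right, is a Chugaev elimination. The single molecule on the left, `CS[C:2](=[S:4])[O:7][C@H:5]([CH3:1])C(C)(C)C`, is a xanthate ester: C2 is a thiocarbonyl carbon, double-bonded to S4, and it bears a methylsulfanyl group and O7. O7 links C2 to C5, a stereocentre that bears a tert-butyl group, a hydrogen and the methyl carbon C1. The central carbon of the tert-butyl group carries no hydrogen; H1 is one of the three hydrogens on C1. One new bond forms, H1-S4, and two bonds break, H1-C1 and C5-O7. The atoms H1, C1, C5, O7, C2 and S4 form a ring of six atoms at the transition state. In the same step C1-C5 rises to a double bond, O7-C2 rises to a double bond, and C2-S4 drops to a single bond. Two molecules stand on the right. The first, `CS[C:2](=[O:7])[SH:4]`, is a carbonyl compound with a thiol sulfur, S4, and a methylsulfanyl group on C2. The second, `[CH2:1]=[CH:5]C(C)(C)C`, is the alkene tert-butylethylene, in which C5 is the alkene carbon that bears the tert-butyl group and C1 is the terminal methylene end. The stereocentre at C5 is gone. For both reaction energies the reactant side's energy is taken off the product side's: a difference between the separate, relaxed molecules of the two sides; everything here is at B3LYP-D3(BJ)/def2-SVP in the gas phase, the geometries and harmonic frequencies too; in this class one molecule becomes two. This step's reaction energy: 14.6 kcal/mol in electronic energy, 10.0 kcal/mol with zero-point energy; the correction is -4.6 kcal/mol. The correction is a change in zero-point energy, the energy that every vibration keeps even at absolute zero: one molecule ends as two, so some vibrations have turned into free motion, and the product side holds less zero-point energy. Whatever the class, over 8,144 computed steps in which one molecule becomes two, the largest with 24 non-hydrogen atoms, the median of the corrections is -3.8 kcal/mol and four in five fall between -5.0 kcal/mol and -2.4 kcal/mol; so a step of no known class is estimated by its electronic reaction energy less 3.8 kcal/mol, with 1.4 kcal/mol as the margin. Counting this class alone, 152 steps give a median correction of -5.0 kcal/mol, four in five between -5.5 kcal/mol and -4.5 kcal/mol; the step told here stands inside that range. On a further step of the class the estimate of the reaction energy with zero-point energy is its electronic reaction energy less 5.0 kcal/mol, give or take 0.5 kcal/mol, that range's farthest reach from its median; the two margins come from how far the corrections scatter; the error of the level itself is in neither. For this step the coarser estimate is 10.8 kcal/mol, the computed value 10.0 kcal/mol: 0.8 kcal/mol away, inside the coarser rule's margin of 1.4 kcal/mol. The class's rule yields 14.6 kcal/mol less 5.0 kcal/mol, that is 9.6 kcal/mol, and leaves 0.4 kcal/mol to the computed 10.0 kcal/mol: inside the class's margin of 0.5 kcal/mol; on this step the class's rule is the closer of the two.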